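`CC(=O)/[CH:4]=[CH:9]\[CH:1]=[CH:8]/[CH:6]=[CH2:2]`

The starting structure `C=C/[CH:8]=[CH:1]\[CH:9]=[CH:4]/[C:10](C)=[O:7]` is an open chain with a carbonyl group at one end and a methylene group at the other. C10 is the carbonyl carbon: it bears O7 and a methyl group, and it is bonded to C4. From C4 the chain runs through C9 and C1 to C8, and C8 bears a vinyl group made up of C6 and the methylene end C2. Double bonds join C4 to C9, C1 to C8 and C6 to C2.

Two ring closures start from this chain. In path 2, written out as `C=C/[CH:8]=[CH:1]\[CH:9]=[CH:4]/[C:10](C)=[O:7]>>C=C[C@H:8]1[CH:1]=[CH:9][CH:4]=[C:10](C)[O:7]1`, the carbonyl oxygen O7 reaches C8. The new bond C8-O7 forms. C1-C9 and C4-C10 rise to double bonds, while C8-C1, C9-C4 and C10-O7 drop to single bonds. The product `C=C[C@H:8]1[CH:1]=[CH:9][CH:4]=[C:10](C)[O:7]1` has a six-membered ring with one oxygen atom in it, and the vinyl group stays on C8. In path 1, written out as `CC(=O)/[CH:4]=[CH:9]\[CH:1]=[CH:8]/[CH:6]=[CH2:2]>>CC(=O)[C@H:4]1[CH2:2][CH:6]=[CH:8][CH:1]=[CH:9]1`, the methylene end C2 reaches C4. The new bond C2-C4 forms. C6-C8 and C1-C9 rise to double bonds, while C2-C6, C8-C1 and C9-C4 drop to single bonds. The product `CC(=O)[C@@H:4]1[CH:9]=[CH:1][CH:8]=[CH:6][CH2:2]1` has a six-membered ring of carbon atoms alone, and the acetyl group stays on C4.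

Which closure should need the lower barrier? The forecaster reasoned that a carbon-carbon closure would force both termini to pyramidalize and would lose substantial conjugation at the transition state. The acetyl group on C4 was thought to help a little and to leave that basic cost in place. The forecaster argued that the carbonyl oxygen would be a terminus bearing lone pairs. It reasoned that this oxygen would form its bond with little pyramidalization, and that the transition state would keep much of its conjugation. The forecaster expected that path 2 would have the lower barrier, and that path 1 would lie above it by a gap of its own estimate.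

Barriers are counted from the reactant at its lowest located minimum; unless something else is named they are given in electronic energy, in the gas phase, at ωB97M-V/def2-TZVP//B3LYP-D3(BJ)/def2-SVP. On the ranking of the two paths, the blind forecast that path 2 would have the lower barrier holds: the barrier in electronic energy above the reactant at its lowest located minimum at ωB97M-V/def2-TZVP//B3LYP-D3(BJ)/def2-SVP in the gas phase on path 2, 24.1 kcal/mol, is lower than that on path 1, 30.1 kcal/mol. The blind forecast of 6.0 kcal/mol for the gap by which path 2 would lie below the other, both barriers taken in electronic energy above the reactant at its lowest located minimum at ωB97M-V/def2-TZVP//B3LYP-D3(BJ)/def2-SVP in the gas phase, came out exactly right, which counts as a hit.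

The saddle points themselves come next. By bond order is meant the Wiberg bond order in the IAO basis, at B3LYP-D3(BJ)/def2-SVP. Path 2 reaches its saddle point with C8-O7 measuring 1.98 Å at the transition state of path 2, and C8-O7 has made 40% of its change in bond order. The transition state of path 2 is central. The saddle point of path 1, with the acetyl carbonyl group s-trans to the reacting C4-C9 double bond, has C2-C4 measuring 2.34 Å at the transition state of path 1, and C2-C4 has made 35% of its change in bond order. The transition state of path 1 is early.

Path 2 is favoured over path 1, of the paths computed, and the barrier in electronic energy above the reactant at its lowest located minimum at ωB97M-V/def2-TZVP//B3LYP-D3(BJ)/def2-SVP in the gas phase of path 2 lies 6.0 kcal/mol below that of path 1. Turning from the saddle points to the two ring products, the reaction energy in electronic energy between the separate, relaxed molecules of the two sides at ωB97M-V/def2-TZVP//B3LYP-D3(BJ)/def2-SVP in the gas phase on path 2, 0.1 kcal/mol, is higher than that on path 1, -18.4 kcal/mol. The barrier in electronic energy above the reactant at its lowest located minimum at B3LYP-D3(BJ)/def2-SVP in the gas phase on path 2, 24.5 kcal/mol, is lower than that on path 1, 29.9 kcal/mol.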